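`CN(C)C(=O)[c:13]1[c:5]([O:7][CH2:4][CH:8]=[CH2:6])[cH:10][cH:9][cH:12][cH:11]1`

An allyl chain joined through oxygen and a dimethylamide group stand side by side on the benzene ring of the reactant: O7 sits on C5, the amide carbonyl carbon sits on C13, and C5 and C13 are neighbours. The other ring neighbour of C5 is C10, which carries a hydrogen. The step is drawn as `CN(C)C(=O)[c:13]1[c:5]([O:7][CH2:4][CH:8]=[CH2:6])[cH:10][cH:9][cH:12][cH:11]1>>CN(C)C(=O)[C:13]1=[CH:11][CH:12]=[CH:9][C@@H:10]([CH2:6][CH:8]=[CH2:4])[C:5]1=[O:7]`. The step drawn here, read from left to right, is a Claisen-type [3,3]-sigmatropic rearrangement of an allyl vinyl or allyl aryl ether, sulfide or amine.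

The two sides of the drawing show what must change. C10-C6 forms, joining the end carbon of the chain's alkene to the ring, and O7-C4 breaks. C5-O7 rises to a double bond, so the product has a ketone at C5 within its six-membered carbon ring. C4-C8 rises to a double bond and C8-C6 drops to a single bond, so the chain ends up attached through the carbon that was remote from oxygen. In the product, C10 carries both its hydrogen and the chain, and the dimethylamide group remains on C13.

The saddle point and the minima on both sides were optimised at B3LYP-D3(BJ)/def2-SVP. At the saddle point, the six atoms of the ring in which the bonds form and break lie roughly as in the chair form of cyclohexane. Every other level discussed here is a single-point energy on those structures. How high is the barrier at each level? How far does each figure stand from the one at the geometry's own level? Unless something else is named, barriers are counted from the reactant at its lowest located minimum and given in electronic energy, in the gas phase, at B3LYP-D3(BJ)/def2-SVP.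

The calculation places the saddle point of this step at a barrier of 31.5 kcal/mol in electronic energy above the reactant at its lowest located minimum at B3LYP-D3(BJ)/def2-SVP in the gas phase. The first single point comes to a barrier of 29.3 kcal/mol in electronic energy above the reactant at its lowest located minimum at B3LYP-D3(BJ)/def2-TZVP//B3LYP-D3(BJ)/def2-SVP in the gas phase. The second gives a barrier of 34.9 kcal/mol in electronic energy above the reactant at its lowest located minimum at PBE0-D3(BJ)/def2-SVP//B3LYP-D3(BJ)/def2-SVP in the gas phase. The third gives a barrier of 36.0 kcal/mol in electronic energy above the reactant at its lowest located minimum at ωB97X-D/6-311+G(d,p)//B3LYP-D3(BJ)/def2-SVP in the gas phase.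

The two ends of the path can be treated in the same order. For the step as drawn, the calculation arrives at a 10.8 kcal/mol reaction energy in electronic energy between the reactant and the product, each at its lowest located minimum at B3LYP-D3(BJ)/def2-SVP in the gas phase. The first two single points supply a 9.6 kcal/mol reaction energy in electronic energy between the reactant and the product, each at its lowest located minimum at B3LYP-D3(BJ)/def2-TZVP//B3LYP-D3(BJ)/def2-SVP in the gas phase and a 10.5 kcal/mol reaction energy in electronic energy between the reactant and the product, each at its lowest located minimum at PBE0-D3(BJ)/def2-SVP//B3LYP-D3(BJ)/def2-SVP in the gas phase. The third supplies a 7.2 kcal/mol reaction energy in electronic energy between the reactant and the product, each at its lowest located minimum at ωB97X-D/6-311+G(d,p)//B3LYP-D3(BJ)/def2-SVP in the gas phase.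

What separates each barrier from the starting figure? For the level with the same functional and another basis set, in electronic energy in the gas phase, the change from B3LYP-D3(BJ)/def2-SVP to B3LYP-D3(BJ)/def2-TZVP//B3LYP-D3(BJ)/def2-SVP lowers the barrier, counted from the reactant at its lowest located minimum, by 2.2 kcal/mol. With the basis set kept and the functional exchanged, in electronic energy in the gas phase, the change from B3LYP-D3(BJ)/def2-SVP to PBE0-D3(BJ)/def2-SVP//B3LYP-D3(BJ)/def2-SVP raises the barrier, counted from the reactant at its lowest located minimum, by 3.4 kcal/mol. For the remaining level, with another functional and another basis set, in electronic energy in the gas phase, the change from B3LYP-D3(BJ)/def2-SVP to ωB97X-D/6-311+G(d,p)//B3LYP-D3(BJ)/def2-SVP raises the barrier, counted from the reactant at its lowest located minimum, by 4.5 kcal/mol.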